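Look at the groups as drawn in `FC(F)(F)[C:8]1=[C:10](F)[C:6](=[O:4])[C:3](=[O:9])[O:7]1>>[O+:9]#[C-:3].FC(F)(F)[C:8](=[O:7])[C:10](F)=[C:6]=[O:4]`. As drawn, from left to right, this step is a loss of carbon monoxide from a furan-2,3-dione to an alpha-oxoketene. What sits at the reacting atoms? C3 carries O9 as a carbonyl group and is joined to the ring oxygen O7 and to C6. C6 carries a carbonyl oxygen of its own, O4, and is bonded to C10, which bears a fluorine atom. On the far side of O7 stands C8, bearing the trifluoromethyl group. The ring has five atoms, four carbons and one oxygen.

Which bonds are gone on the product side? O7-C3 breaks and C3-C6 breaks, and the ring opens. C3 and O9 make up carbon monoxide, drawn with a triple bond between them. What is the other molecule? It is an open chain, the alpha-oxoketene. Which bonds are new? You will find none between atoms that were apart; each change lies between atoms already joined. O7-C8 rises to a double bond, and C8 is now a ketone carbon bearing the trifluoromethyl group. C10-C8 drops to a single bond. C6-C10 rises to a double bond, and C6 stands between two double bonds, to C10 and to O4.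

The geometries come from B3LYP-D3(BJ)/def2-SVP and stay the same at both levels; reaction energies are differences between the separate, relaxed molecules of the two sides; all energies are electronic energies in the gas phase. For this step the calculation gives a reaction energy of 25.0 kcal/mol at B3LYP-D3(BJ)/def2-SVP and of 18.1 kcal/mol at B3LYP-D3(BJ)/def2-TZVP; the shift is -6.9 kcal/mol. For this class (350 counted steps), the median shift is -6.6 kcal/mol, with eight of ten between -7.7 kcal/mol and -6.1 kcal/mol; this step is among those counted and lies inside that span. On a further step of the class, its reaction energy at B3LYP-D3(BJ)/def2-SVP less 6.6 kcal/mol stands for the one at B3LYP-D3(BJ)/def2-TZVP, give or take 1.1 kcal/mol (how far the span above reaches from its median); that margin is on the change of level alone. Worked on this step, 25.0 kcal/mol less 6.6 kcal/mol makes 18.4 kcal/mol; at B3LYP-D3(BJ)/def2-TZVP the calculation gives 18.1 kcal/mol; the difference, 0.3 kcal/mol, is inside the margin.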